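On seeing the structures, the forecaster thought of an amino group sliding from one carbon to its neighbour. The starting species is `[H]/N=C(\N)[C:9](N)([C-:2]=[NH2+:5])[NH2:1]` and what comes out is `[H]/N=C(\N)[C:9](N)=[C:2]([NH2:1])[NH2:5]`. As drawn, C2 bears a formal negative charge and N5 a formal positive one. C9 is saturated and holds N1 among its nitrogen substituents. Reading the two drawings side by side, C2-N1 forms and C9-N1 breaks. The three atoms C2, C9 and N1 make up the ring of the transition state.

What would have to be known to guess the height of the climb? The forecaster reasoned that an amino group should migrate reluctantly, since its nitrogen would have to reorganise to reach a bridged arrangement. It reasoned that C2 would already be supplied with electrons by N5, and that this should push the barrier up as well. Against this, the forecaster held that the product should be the more comfortable molecule, so that a strong release of energy would pull the barrier down. The forecaster concluded that the transition state would come early on the coordinate. It therefore expected the new bond to N1 to be still long there, and it expected the old bond to N1 to be only a little stretched.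

Which distances does one need to test that picture? The old bond in the starting minimum comes to mind, and there the calculation gives C9-N1 at 1.47 Å at the reactant end of the path. Next the saddle point itself has to be inspected, and the calculation finds C2-N1 at 1.46 Å and C9-N1 at 1.97 Å at the transition state. For the new bond a reference at the other end is also wanted, which the calculation supplies as C2-N1 at 1.36 Å at the product end of the path.

Distances are one kind of evidence; how far has the bonding itself moved? A convention is needed to speak of that: the bond orders are of Wiberg's kind, in the IAO basis and the charges are IAO charges, at B3LYP-D3(BJ)/def2-SVP. By this count the calculation gives a bond order of 0.95 for C2-N1 at the transition state and a bond order of 0.42 for C9-N1. Expressed as progress, C2-N1 has made 76% of its change in bond order, and C9-N1 has made 64% of its change in bond order. For the pair, the two forming and breaking bonds have made 70% of their change in bond order on average. Does the path pause anywhere between the two ends? According to the calculation, along the path the bonds change in one stage.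

What of the migrating nitrogen's charge? The calculation puts -0.55 e on N1 at the reactant end of the path, and at the saddle point it puts -0.41 e on N1 at the transition state.

Only now does the question of energy arise, and it needs its own convention: barriers are counted from the minimum at the reactant end of the path; unless something else is named they are given in electronic energy, in the gas phase, at ωB97M-V/def2-TZVP//B3LYP-D3(BJ)/def2-SVP. How much energy does the step release? The calculation gives a reaction energy of -41.3 kcal/mol in electronic energy between the minima at the two ends of the path at ωB97M-V/def2-TZVP//B3LYP-D3(BJ)/def2-SVP in the gas phase. How high is the climb that stands in front of that? The calculation gives a barrier of 39.5 kcal/mol in electronic energy above the minimum at the reactant end of the path at ωB97M-V/def2-TZVP//B3LYP-D3(BJ)/def2-SVP in the gas phase.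

The guesses can now be taken one at a time. On the new bond to N1: the blind forecast of 1.95 Å for C2-N1 at the transition state came out 0.49 Å too long. On the old bond to N1: the forecast of 1.62 Å for C9-N1 came out 0.35 Å too short. On where the saddle point lies along the coordinate: the blind forecast that the transition state would be early does not hold: this is a late transition state. On the height of the climb: the blind forecast of 18.0 kcal/mol for the barrier in electronic energy above the minimum at the reactant end of the path at ωB97M-V/def2-TZVP//B3LYP-D3(BJ)/def2-SVP in the gas phase came out 21.5 kcal/mol too low.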